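`[Cl:8][C:6][Cl:4].Br[C:3]#[CH:1]`

The bonds to make are C6-C1 and C6-C3: the one carbon of `Cl[C]Cl`, with its two chlorines, has to attach to both ends of an alkyne. Nothing breaks outright, and C1-C3, a triple bond in the alkyne, ends as the double bond of the ring. For the bromo member the whole change is written `[Cl:8][C:6][Cl:4].Br[C:3]#[CH:1]>>Br[C:3]1=[CH:1][C@:6]1([Cl:8])[Cl:4]`. Each product is a three-membered ring with two chlorines on one carbon and a double bond between the other two, as in `CC1=CC1(Cl)Cl` or `C[Si](C)(C)C1=CC1(Cl)Cl`.

All five reactions use the same carbene partner, and in all five C1 carries a hydrogen. What changes is the group on C3, one of the two carbons that the new ring takes from the alkyne, so the change sits right at a reacting atom. Sorted by the atom bonded to C3, the partners fall into four kinds: hydrogen in `[CH:1]#[CH:3]`, bromine in `[CH:1]#[C:3]Br`, silicon in `[CH:1]#[C:3][Si](C)(C)C`, and carbon in `[CH:1]#[C:3]C` and `[CH:1]#[C:3]C(C)(C)C`. The methyl and tert-butyl groups part ways at the next atom out: the tert-butyl group has three methyl groups on that carbon, the methyl group three hydrogens. The hydrogen member alone has the same group on both alkyne carbons; in the other four, C1 and C3 differ as drawn.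

Before I pick one of these for a ring synthesis I want three answers. How high is the climb for each group? What else changes along with that climb? And does C6 reach C1 and C3 evenly, or does one end get there ahead?

What follows is electronic energy at ωB97M-V/def2-TZVP on geometries from B3LYP-D3(BJ)/def2-SVP in the gas phase wherever nothing else is named, with each barrier counted from the separated molecules. The calculation lines the five members up in rising order of the barrier in electronic energy above the separated molecules at ωB97M-V/def2-TZVP//B3LYP-D3(BJ)/def2-SVP in the gas phase: the tert-butyl member, 2.2 kcal/mol; the trimethylsilyl member, 3.8 kcal/mol, and the methyl member, 4.2 kcal/mol, about the same; the bromo member, 6.7 kcal/mol, and the hydrogen member, 6.8 kcal/mol, about the same.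

Start with the overall reaction, from the two partners to the finished ring. Computed, the members stand in rising order of the reaction energy in electronic energy between the separate, relaxed molecules of the two sides at ωB97M-V/def2-TZVP//B3LYP-D3(BJ)/def2-SVP in the gas phase: the bromo member, -68.9 kcal/mol, and the tert-butyl member, -68.4 kcal/mol, about the same; the methyl member, -66.7 kcal/mol; the hydrogen member, -64.9 kcal/mol; the trimethylsilyl member, -63.7 kcal/mol. Does the reaction energy go along with the barrier here?

Among the five members, in four of the seven pairs that differ in both, the lower barrier in electronic energy above the separated molecules at ωB97M-V/def2-TZVP//B3LYP-D3(BJ)/def2-SVP in the gas phase goes with the lower reaction energy between the separate, relaxed molecules of the two sides, in the other three with the higher: the two do not go one way together; in one further pair the barrier differs though the reaction energy does not.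

Now the two distances from C6 at the saddle point. How close has C6 come to C3? The optimised structures stand in rising order of the length of C6-C3 at the transition state: the trimethylsilyl member, 2.02 Å; the methyl member, 2.11 Å; the bromo member, 2.18 Å, and the tert-butyl member, 2.19 Å, about the same; the hydrogen member, 2.64 Å. Does the C6-C3 distance go along with the barrier here?

Among the five members, in five of the seven pairs that differ in both, the lower barrier in electronic energy above the separated molecules at ωB97M-V/def2-TZVP//B3LYP-D3(BJ)/def2-SVP in the gas phase goes with the shorter C6-C3 distance at the transition state, in the other two with the longer: the two do not go one way together; in one further pair the barrier differs though that distance does not.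

The other distance is C6-C1. The two alkyne carbons of `[CH:1]#[CH:3]` look alike as drawn, and C6-C3 at the transition state of the hydrogen member, 2.64 Å, is longer than C6-C1, 2.11 Å. The silicon and bromine partners have C6-C1 at 2.51 Å at the transition state of the trimethylsilyl member and C6-C1 at 2.64 Å at the transition state of the bromo member. The two partners joined through carbon have C6-C1 at 2.54 Å at the transition state of the methyl member and C6-C1 at 2.57 Å at the transition state of the tert-butyl member. Does the C6-C1 distance go along with the barrier here?

Among the five members, in four of the seven pairs that differ in both, the lower barrier in electronic energy above the separated molecules at ωB97M-V/def2-TZVP//B3LYP-D3(BJ)/def2-SVP in the gas phase goes with the longer C6-C1 distance at the transition state, in the other three with the shorter: the two do not go one way together; in one further pair the barrier differs though that distance does not.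

Bond order gives a second view of the same saddle point, and bond orders are Wiberg bond orders in the IAO basis, at B3LYP-D3(BJ)/def2-SVP. The transition state is early in all five members. How much of its change in bond order has C6-C3 made at that point? Computed, the members run in rising order of the share of its change in bond order that C6-C3 has made at the transition state: the tert-butyl member, 24%, and the bromo member, 26%, and the hydrogen member, 26%, and the methyl member, 28%, about the same; the trimethylsilyl member, 38%. Turning to the other new bond, C6-C1 has covered 30% of the way to its product bond order at the transition state of the hydrogen member, and C6-C1 has covered 31% of the way to its product bond order at the transition state of the trimethylsilyl member. C6-C1 has covered 27% of the way to its product bond order at the transition state of the methyl member, and C6-C3 and C6-C1 are about equally far along at the transition state of the methyl member. Next, C6-C1 has covered 23% of the way to its product bond order at the transition state of the tert-butyl member, and at the transition state of the tert-butyl member, C6-C3 and C6-C1 are about equally far along. Then C6-C1 has covered 24% of the way to its product bond order at the transition state of the bromo member, and C6-C3 and C6-C1 are about equally far along at the transition state of the bromo member.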